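What did the forecaster have in front of it? It had the structures, the bonds that change, the level and the medium. It had no number from the calculation. I start where it started, with the drawing: `c1ccc(O[C:5]([CH:7]=[C:1]=[O:9])=[O:4])cc1.c1csc([CH:8]=[O:2])c1>>c1ccc(O[C:5]2=[CH:7][C:1](=[O:9])[O:2][C@@H:8](c3cccs3)[O:4]2)cc1`.

As drawn, from left to right, this step is a [4+2] cycloaddition of an alpha-oxoketene with a carbonyl compound to a 1,3-dioxin-4-one.

Partner A is `[O:9]=[C:1]=[CH:7][C:5](=[O:4])Oc1ccccc1`, which bears C1, O4, C5, C7 and O9, and partner B is `[O:2]=[CH:8]c1cccs1`, which bears O2 and C8.

I read the drawing atom by atom. In partner A, C5 carries the phenoxy group and a double bond to O4. C7 links C5 to C1, and C1 carries a double bond to O9. In partner B, C8 carries the thiophene ring and a double bond to O2. Two bonds form: O4-C8 and C1-O2. The product holds a six-membered ring. I check the rest of the chain. C5-C7 rises to a double bond. O4-C5 drops to a single bond. C7-C1 drops to a single bond. C8-O2 drops to a single bond too.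

Now the forecaster's line of thought. The forecaster reasoned that C1 would be strongly electrophilic. It expected O2 to attack C1 as the main event. It expected O4 to close onto C8 only once charge had built on C8. The forecaster concluded that C1-O2 would be well advanced and that O4-C8 would still be long. Next came the barrier. It reasoned that the phenoxy group on C5 would temper C1 and nudge the barrier up. It assumed that the ketene would need only mild distortion. It expected an entropic cost to weigh on a barrier counted from separated molecules. The forecaster judged the transition state central, because one bond would be largely made and the other would still be long.

I leave that line here and go to the calculation. The level is M06-2X/def2-TZVP//B3LYP-D3(BJ)/def2-SVP in the gas phase and the energies are given in free energy (harmonic, 1 M), unless something else is named; a barrier is counted from the separated molecules. I begin with the two ends of the reaction. The calculation gives a 0.4 kcal/mol reaction energy in free energy (harmonic, 1 M) between the separate, relaxed molecules of the two sides at M06-2X/def2-TZVP//B3LYP-D3(BJ)/def2-SVP in the gas phase. Now the climb between them. Keeping the structures of the saddle point and of the minima on both sides as B3LYP-D3(BJ)/def2-SVP gave them, the barrier in free energy (harmonic, 1 M) above the separated molecules in the gas phase is 14.0 kcal/mol at B3LYP-D3(BJ)/def2-SVP, 20.5 kcal/mol at M06-2X/6-311+G(d,p), 16.1 kcal/mol at PBE0-D3(BJ)/def2-TZVP, 21.0 kcal/mol at ωB97X-D/def2-TZVP and 20.4 kcal/mol at M06-2X/def2-TZVP. The blind forecast of 22.0 kcal/mol for the barrier in free energy (harmonic, 1 M) above the separated molecules at M06-2X/def2-TZVP//B3LYP-D3(BJ)/def2-SVP in the gas phase lies 1.6 kcal/mol over the calculated value and counts as a hit.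

I move to the saddle point and take one forming bond at a time. The optimised structure has an O4-C8 distance of 2.23 Å at the transition state. The forecast of 2.25 Å for O4-C8 is 0.02 Å longer than the calculated value and counts as a hit. For comparison, the product holds an O4-C8 distance of 1.44 Å at the product end of the path.

Then the other new bond. The transition state shows a C1-O2 distance of 1.76 Å at the transition state. The forecast of 1.80 Å for C1-O2 is 0.04 Å longer than the calculated value and counts as a hit. The product holds a C1-O2 distance of 1.40 Å at the product end of the path.

What does it cost to bring each partner into this shape? The electronic distortion energy of partner B at B3LYP-D3(BJ)/def2-SVP in the gas phase, 3.7 kcal/mol, is smaller than that of partner A, 21.7 kcal/mol. At this level, the ketene needs more than the mild distortion that the forecaster assumed. Against that cost stands an electronic interaction energy of -24.3 kcal/mol between the two distorted partners at the transition state at B3LYP-D3(BJ)/def2-SVP in the gas phase.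

Next, the frontier orbitals. The gap from the HOMO of partner A to the LUMO of partner B at B3LYP-D3(BJ)/def2-SVP, 4.7 eV, is smaller than the gap from the HOMO of partner B to the LUMO of partner A at B3LYP-D3(BJ)/def2-SVP, 5.2 eV.

I want the electrons themselves now, and then the bonds. By bond order is meant the Wiberg bond order in the IAO basis, by charge the IAO charge, at B3LYP-D3(BJ)/def2-SVP. Between the partners, partner A has taken up 0.24 e of charge at the transition state.

How far have the two new bonds come? The bond order of O4-C8 at the transition state, 0.14, is smaller than that of C1-O2, 0.45. O4-C8 has covered 16% of the way to its product bond order at the transition state, and C1-O2 has covered 47% of the way to its product bond order. On average the two forming bonds stand at 32% of their change in bond order. Around the ring, the same structure has a C5-C7 bond order of 1.20 and a C8-O2 bond order of 1.52. One last number for the pair of forming bonds: the calculation arrives at a synchronicity of 0.51 at the transition state.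

The blind forecast that the transition state would be central does not hold: the transition state is early.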